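Start with what the drawings put on the reacting atoms. In `[H]/[N:2]=[CH:3]/N`, C3 carries one hydrogen and an amino group and is double-bonded to N2, and N2 carries one hydrogen of its own. In `[H]/N=C\N(C)C[CH3:4]`, C4 is the methyl end of an ethyl group, H4 is one of its three hydrogens, and the ethyl group stands on a nitrogen that also bears a methyl group and the carbon of a carbon-nitrogen double bond. The product as drawn is `[H]/N=C\N(C)C[CH2:4][CH:3](N)[NH2:2]`. A carbon-carbon bond forms, a hydrogen-nitrogen bond forms, a carbon-hydrogen bond breaks and a carbon-nitrogen double bond becomes a single bond: this pattern the step shares with the other members of its class, steps that start from two molecules, all from a public data set, all recomputed at one level. In the steps of one class the same bonds change and the same ones share an atom; the members have at most 10 non-hydrogen atoms. Here C3-C4 forms, between the carbon that carries the amino group and the methyl end of the ethyl group. C4-H4 breaks and N2-H4 forms, and H4 ends up on the nitrogen of the former double bond. C3-N2 drops to a single bond. At the saddle point the reacting atoms C3, N2, H4 and C4 form a ring of four atoms. In the product C4 is a methylene carbon bonded to C3, C3 bears one hydrogen and two amino groups, and N2 is one of those amino groups, with the former H4 and its original hydrogen on it. In this class two molecules meet at the saddle point; its barriers here are measured from the separated molecules, at B3LYP-D3(BJ)/def2-SVP, on that level's own geometries and harmonic frequencies, each gas ideal at 1 atm, 298.15 K. To reach a free energy of activation the electronic barrier is corrected for zero-point energy, for thermal enthalpy and, through minus the temperature times its change, for entropy. A correction of +11.3 kcal/mol leads from this step's barrier of 65.2 kcal/mol in electronic energy to 76.5 kcal/mol in free energy. Two molecules become one unit at the saddle point, so free motion turns into vibration: the entropy term alone comes to +12.1 kcal/mol. 75 of this class's steps give a median correction of +9.0 kcal/mol; their middle four fifths span +7.4 kcal/mol to +11.2 kcal/mol; the step told here lies over that range. An estimate for a further step of the class: its electronic barrier and 9.0 kcal/mol on top, give or take 2.2 kcal/mol; at least four counted steps in five bear that out. The rule's answer for this step is 74.2 kcal/mol, the calculated barrier 76.5 kcal/mol; they part by 2.3 kcal/mol: outside the margin.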